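`C#[C:8][CH2:6][NH:3][C:5](N)=O`

The bonds of this step change within a ring of four atoms at the saddle point, N3, C5, C8 and C6, and the reaction as drawn is `C#[C:8][CH2:6][NH:3][C:5](N)=O>>[NH:3]=[CH2:6].C#[C:8][C:5](N)=O`. In this step a carbon-carbon bond forms, a carbon-carbon bond breaks, a carbon-nitrogen bond breaks and a carbon-nitrogen single bond becomes a double bond; the steps of its class, steps that start from one molecule, taken from two public data sets and computed anew, all share this pattern of bonds between the same elements. The sorting looks at the changing bonds and at which of them share an atom, at nothing beyond in the molecule; the members hold up to 10 non-hydrogen atoms. The reactant `C#[C:8][CH2:6][NH:3][C:5](N)=O` is a urea with a terminal alkyne attached through a methylene group to one of its nitrogens. Its carbonyl carbon C5 bears the oxygen, an unsubstituted amino group and N3. N3 carries one hydrogen and the methylene carbon C6, and C6 is bonded to C8, the internal carbon of the alkyne. The triple bond runs from C8 to an unlabelled terminal carbon with one hydrogen. Two bonds are lost, C6-C8 and N3-C5. A new bond, C5-C8, forms between the carbonyl carbon and the internal alkyne carbon, and C6-N3 rises to a double bond. One product, methanimine `[CH2:6]=[NH:3]`, has two hydrogens on C6 and one on N3; the other, propiolamide `C#CC(N)=O`, has the alkyne on the carbonyl carbon of a primary amide. In this class one molecule passes through the saddle point; its barriers here are measured from the minimum at the reactant end of the path, at B3LYP-D3(BJ)/def2-SVP, gas phase, on that level's own geometries and harmonic frequencies. The energy that vibrations keep at absolute zero, the zero-point energy, differs between starting point and saddle point: that difference is added to the electronic barrier. In electronic energy the barrier is 92.1 kcal/mol, with zero-point energy 89.2 kcal/mol: this step's correction comes to -2.9 kcal/mol. In the 151 steps counted for this class the median correction is -3.2 kcal/mol, four in five from -4.2 kcal/mol to -2.4 kcal/mol; this step's correction lies inside that range. On a further step of the class take 3.2 kcal/mol off the electronic barrier and keep a margin of 1.0 kcal/mol: that held in at least four of five counted steps. Checked on this step itself: 88.9 kcal/mol from the rule, 89.2 kcal/mol from the calculation, a distance of 0.3 kcal/mol, inside the margin.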